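I have an allyl vinyl ether carrying a methoxymethyl group: which bonds change when it rearranges, and how high is the barrier?

Start with the drawing: `COC/[CH:9]=[CH:6]/[O:2][CH2:3][CH:7]=[CH2:5]>>COC[C@H:9]([CH2:5][CH:7]=[CH2:3])[CH:6]=[O:2]`. On the left, O2 holds two carbon pieces together. On one side of it stands C6, a vinylic carbon double-bonded to C9, and C9 carries the methoxymethyl group, with one hydrogen on each of these two carbons. On the other side of O2 stands C3, a methylene carbon, joined to C7, and C7 is double-bonded to the methylene end C5. So the ether oxygen has one double bond directly beside it and a second one behind the spacer C3.

Now count along the chain from C9: C9, C6, O2, C3, C7, C5. That makes six atoms in a row, and the two ends of the row, C9 and C5, are the atoms that meet on the right of the arrow. There C9 is joined to C5, and O2 has parted from C3. C6 carries O2 as an aldehyde group, C3 is the new methylene end, and C7 is double-bonded to it. C9 now bears four different groups: a hydrogen, the methoxymethyl group, the aldehyde carbon C6, and C5 of the allyl chain. The drawing gives this centre a configuration of its own.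

Each of the six links along the row changes: where the left side has a double bond the right side has a single one, and the reverse, with the link from C9 to C5 new and the link from O2 to C3 gone. Neither structure as drawn holds a ring. In the calculation, all of this happens in the same step, and at its saddle point the reacting atoms form a ring of six atoms, a chair.

Each number in a solvent rests on single points at the gas-phase geometries, in electronic energy at B3LYP-D3(BJ)/def2-SVP, and is set against the gas phase; the barrier is counted from the minimum at the reactant end of the path; up to 0.5 kcal/mol counts as about the same. The calculation gives this step a barrier of 26.0 kcal/mol in the gas phase. Acetonitrile lowers the barrier by 1.0 kcal/mol in the conductor-like model and lowers it by 0.9 kcal/mol in SMD. Toluene lowers the barrier by 0.5 kcal/mol in the conductor-like model and lowers it by 0.6 kcal/mol in SMD: the first counts as about the same as in the gas phase. Between the two solvents in the conductor-like model the barrier differs by 0.5 kcal/mol, which counts as about the same. Charges are IAO charges. The labelled atoms are, as drawn, C9, C6, O2, C3, C7 and C5, the row from the carbon bearing the methoxymethyl group to the methylene end, and at them C9-C5 forms, O2-C3 breaks, C6-O2 and C3-C7 each rise to a double bond, and C9-C6 and C7-C5 each drop to a single bond. The labelled atoms bear 0.16 e more charge, whatever its sign, at the transition state than at the reactant end of the path. Of every 100 steps computed alike whose labelled atoms bear over 0.10 e more charge, signs aside, at the transition state, acetonitrile in the conductor-like model lowers the barrier in 71, leaves it about the same in 20 and raises it in 9: this step is one of the 71 with the lower barrier; in SMD acetonitrile lowers this step's barrier.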